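`C/[N:3]=[N+:8](\C)[N-:2]c1cc(F)cc(F)c1.Cl[C:7]#[CH:6]`

The ring in which the bonds change has five atoms: N3, N8 and N2 from one molecule, C6 and C7 from the other. The whole step as drawn: `C/[N:3]=[N+:8](\C)[N-:2]c1cc(F)cc(F)c1.Cl[C:7]#[CH:6]>>C[N:3]1[N:8](C)[N:2](c2cc(F)cc(F)c2)[C:7](Cl)=[CH:6]1`. The step drawn here, read from left to right, is a 1,3-dipolar cycloaddition of an azimine to an alkyne. On the left stands the azimine, `C/[N:3]=[N+:8](\C)[N-:2]c1cc(F)cc(F)c1`, an open chain of three nitrogens. N3 carries a methyl group and is double-bonded to N8. N8 carries the second methyl group and the formal plus charge. N2 carries the formal minus charge and a phenyl ring with fluorine at both meta positions. Its partner is the alkyne, `[CH:6]#[C:7]Cl`, with a triple bond between C6 and C7, chlorine on C7 and hydrogen on C6. On the right stands one molecule, `C[N:3]1[CH:6]=[C:7](Cl)[N:2](c2cc(F)cc(F)c2)[N:8]1C`, a neutral five-membered ring of three nitrogens in a row and two carbons, with both formal charges gone. Two bonds are new on the product side. N3-C6 forms between the methyl-bearing end of the chain and the hydrogen-bearing alkyne carbon. N2-C7 forms between the aryl-bearing end of the chain and the chlorine-bearing carbon. No link between two atoms is lost outright; what goes is multiple-bond character. N3-N8 drops to a single bond. C6-C7 drops to a double bond, the one double bond of the new ring. A single level serves throughout, B3LYP-D3(BJ)/def2-SVP in the gas phase, for geometries and harmonic frequencies too; throughout this class two molecules become one; the two reaction energies told here are taken between the separate, relaxed molecules of the two sides, as the product side's energy less the reactant side's; each species counts as an ideal gas at 1 atm, 298.15 K. In electronic energy the reaction energy is -59.7 kcal/mol, in free energy -44.2 kcal/mol: this step's correction comes to +15.5 kcal/mol. The entropy term alone comes to +12.9 kcal/mol: the product is one molecule where two moved and turned freely, and that motion is now vibration; the rest of the correction, +2.6 kcal/mol, is zero-point energy and thermal enthalpy. Whatever the class, over 22,021 computed steps in which two molecules become one, the largest with 28 non-hydrogen atoms, around a median of +18.1 kcal/mol, four in five of the corrections lie from +16.1 kcal/mol to +19.7 kcal/mol; a step of an unknown class can go by this: add 18.1 kcal/mol to its electronic reaction energy, give or take 2.0 kcal/mol. That margin comes from the classes counted, most of them cycloadditions, and does not hold for every class: many steps that join two molecules add only about 15 kcal/mol. Within the class, over 413 counted steps, the correction has its median at +17.3 kcal/mol; +15.5 kcal/mol to +18.9 kcal/mol holds four of five; this step lies at the lower end of that range. On a further step of the class the estimate of the reaction energy in free energy is its electronic reaction energy plus 17.3 kcal/mol, give or take 1.8 kcal/mol, as far as that range reaches from the median; the two margins come from how far the corrections scatter; the error of the level itself is in neither. For this step the coarser estimate is -41.6 kcal/mol, the computed value -44.2 kcal/mol: 2.6 kcal/mol away, outside the coarser rule's margin of 2.0 kcal/mol. By the class's median, -59.7 kcal/mol plus 17.3 kcal/mol, the estimate for this step is -42.4 kcal/mol: a gap of 1.8 kcal/mol to the computed -44.2 kcal/mol, inside the class's margin of 1.8 kcal/mol; on this step the class's rule is the closer of the two.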